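The question is which bonds change in this step and how high its barrier is. The groups at the reacting atoms can be read off the reaction as drawn, `c1ccc([C:6]#[N+:9][N-:1][C:2](C2CC2)=[CH2:7])cc1>>c1ccc([C:6]2=[N:9][N:1]=[C:2](C3CC3)[CH2:7]2)cc1`: a phenyl ring sits on C6, a cyclopropyl group sits on C2, and C7 is a methylene end bearing two hydrogens. As drawn, from left to right, this step is a 1,5-electrocyclisation of an N-vinyl nitrile imine.

The reactant is one open chain of five atoms, running C6, N9, N1, C2, C7. C6 is triply bonded to N9, and N9 bears the formal positive charge. N1, next along the chain, bears the formal negative charge and carries no hydrogen. N1 is singly bonded to C2, and C2 is doubly bonded to C7. The two ends of the chain, C6 and C7, are unconnected on the left of the arrow.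

One bond forms: C6-C7 joins the two ends of the chain. C2-C7 drops to a single bond, and N1-C2 rises to a double bond. C6-N9 is a triple bond in the reactant and a double bond in the product. N1-N9 is drawn as a single bond on both sides of the arrow. No bond breaks.

The product, `c1ccc([C:6]2=[N:9][N:1]=[C:2](C3CC3)[CH2:7]2)cc1`, holds a new five-membered ring made of C6, N9, N1, C2 and C7, and both formal charges are gone. C6 and C2 are now ring members bearing the phenyl ring and the cyclopropyl group, and C7 is a ring methylene between them.

Both barriers are electronic energies in the gas phase, counted from the reactant at its lowest located minimum, on geometries from B3LYP-D3(BJ)/def2-SVP. At M06-2X/def2-TZVP this step's barrier is 18.0 kcal/mol, at ωB97M-V/def2-TZVP 13.1 kcal/mol: a move by -4.9 kcal/mol. Over 100 steps of the class, computed alike, that change has a median of -4.1 kcal/mol; its middle eight tenths run from -5.1 kcal/mol to -3.7 kcal/mol: this step lies inside that span. What to allow for on a next step of this class computed alike: 1.0 kcal/mol around the barrier at M06-2X/def2-TZVP with the class's median added, as in eight of ten or more of these steps. For this step the sum is 13.9 kcal/mol and the barrier at ωB97M-V/def2-TZVP 13.1 kcal/mol: 0.8 kcal/mol apart, within the allowance; with nothing added the two barriers lie 4.9 kcal/mol apart; this step is itself among the 100 steps counted.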